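`FC(F)(F)[C:2]([O:7][C@@H:3](C1CC1)[CH:1]=[CH2:4])=[NH:9]`

N9-C4 has to be made and O7-C3 has to be broken in `FC(F)(F)[C:2]([O:7][C@@H:3](C1CC1)[CH:1]=[CH2:4])=[NH:9]>>FC(F)(F)[C:2](=[O:7])[NH:9][CH2:4]/[CH:1]=[CH:3]\C1CC1`. As drawn, from left to right, this step is a [3,3]-sigmatropic rearrangement of an allylic imidate to an amide (the Overman type).

What does the reactant carry at these atoms? C2 bears a trifluoromethyl group, is singly bonded to O7 and doubly bonded to N9, and N9 bears one hydrogen. O7 links C2 to C3, a stereocentre that carries one hydrogen and a cyclopropyl group besides C1. C1 is doubly bonded to C4, a methylene end.

What happens to the other bonds among these atoms? C2-O7 rises to a double bond and N9-C2 drops to a single bond. C3-C1 rises to a double bond and C1-C4 drops to a single bond.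

What does the product look like at these atoms? C2 is the carbonyl carbon of an amide, and the amide nitrogen N9 bears one hydrogen and the methylene carbon C4. Across the new alkene, C4 and the cyclopropyl group stand cis as drawn, and C3 is no stereocentre.

The structures are the gas-phase ones throughout, and a solvent model is laid on them in single-point calculations; each barrier stands above the reactant at its lowest located minimum; one level serves throughout, B3LYP-D3(BJ)/def2-SVP, and the energies are electronic. This step's numbers are for its chair transition state.

This step's barrier is 30.4 kcal/mol in the gas phase and 28.2 kcal/mol in a conductor-like polarizable continuum model of toluene, and the shift is -2.2 kcal/mol.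

Taking the 395 counted steps of the class together, the barrier shifts by a median of -1.0 kcal/mol, in eight of ten steps by -1.7 kcal/mol to -0.2 kcal/mol; this step is one of the counted; it lies below that span.

Should a further step of the class come up, take 1.0 kcal/mol off the value in the gas phase, and the result estimates that step's barrier in the conductor-like model of toluene, the margin being 0.8 kcal/mol, the farthest that the span runs from its median; such a margin leaves the continuum model's own error aside; at 0.8 kcal/mol the margin is over half of the median's 1.0 kcal/mol: the rule says which way the barrier shifts rather than how far.

This step's barrier by the rule is 30.4 kcal/mol less 1.0 kcal/mol, which is 29.4 kcal/mol; the calculation in the conductor-like model of toluene gives 28.2 kcal/mol, a distance of 1.2 kcal/mol, outside the margin; with nothing taken off the gap would be 2.2 kcal/mol.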